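`C=C/[CH:3]=[N+:1](/C)[O-:7].N#CC[CH:6]=[CH2:8]`

The bonds to settle are C3-C8, O7-C6, C3-N1 and C8-C6, all in `C=C/[CH:3]=[N+:1](/C)[O-:7].N#CC[CH:6]=[CH2:8]>>C=C[C@@H:3]1[N:1](C)[O:7][C@@H:6](CC#N)[CH2:8]1`. Two of them are new: C3-C8 forms and O7-C6 forms. The other two are double bonds on the left of the arrow: C3-N1 drops to a single bond and C8-C6 drops to a single bond. No atom pair comes apart.

Which atoms do the work on each side? In the nitrone, C3 is the carbon of the carbon-nitrogen double bond, and it bears a hydrogen and a vinyl group. N1 bears a methyl group and the formal positive charge, and O7 bears the formal negative charge. So the nitrone offers two ends, C3 and O7, with N1 between them. In the alkene, C8 is the terminal methylene carbon and C6 is the inner carbon, which bears the cyanomethyl group.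

Which end meets which? The product settles that. C3 is bonded to C8, the methylene end, and O7 is bonded to C6, the carbon with the cyanomethyl group. The vinyl group, the methyl group and the cyano group pass through untouched as drawn.

What does the product look like? It is an isoxazolidine, neutral as drawn, with no formal charge left on N1 or O7. Five atoms make up its ring, in the order C3, N1, O7, C6, C8, and C3 and C6 are stereocentres. N1-O7 is drawn as a single line on both sides of the arrow.

How do the partners get there? C3-C8 and O7-C6 form in the same step. At the saddle point the reacting atoms C3, N1, O7, C6 and C8 make up a ring of five atoms, and the shape is endo.

How high is that saddle point? Energies are electronic, at B3LYP-D3(BJ)/def2-SVP; the barrier is counted from the complex of the two partners; each number in a solvent rests on single points at the gas-phase geometries and is set against the gas phase; 0.5 kcal/mol or less counts as about the same. For this endo saddle point the calculation finds a barrier of 19.7 kcal/mol in the gas phase. In acetonitrile the conductor-like model raises the barrier by 0.9 kcal/mol and SMD raises it by 0.8 kcal/mol. In toluene the conductor-like model raises the barrier by 0.5 kcal/mol and SMD raises it by 0.6 kcal/mol: the first counts as about the same as in the gas phase. Acetonitrile and toluene leave the barrier about where the other does, 0.4 kcal/mol apart, both in the conductor-like model.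

What happens to the charges on the way up to it? The charges are IAO charges. The labelled atoms are C3, N1 and O7 of the nitrone and C6 and C8 of the alkene; at them C3-C8 and O7-C6 form, and C3-N1 and C8-C6 drop to single bonds. At the transition state the labelled atoms bear 0.29 e less charge, signs aside, than at the reactant end of the path. In every 100 steps computed alike whose labelled atoms bear over 0.10 e less charge, signs aside, at the transition state, acetonitrile in the conductor-like model lowers the barrier in 31, raises it in 33 and leaves it about the same in 36: this step belongs to the 33 with the higher barrier; in SMD acetonitrile raises this step's barrier.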